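Look first at what sits around the reacting atoms in `C[CH2:4][N:9]=[CH2:1]`. C4 is a saturated carbon that carries a methyl group, the hydrogen H4 and the nitrogen N9. On the other side of N9 stands C1, the terminal carbon of the carbon-nitrogen double bond, and C1 carries H1. So the two hydrogens that matter are held by two carbons with one nitrogen between them.

What has to happen? Read it off the reaction as drawn, `C[CH2:4][N:9]=[CH2:1]>>C[CH:4]=[N+:9]=[CH-:1].[H][H]`. C1-H1 breaks, C4-H4 breaks, and H1-H4 forms. The hydrogen molecule `[H][H]` leaves, and what remains is `[CH-:1]=[N+:9]=[CH:4]C`, drawn with a positive charge on N9 and a negative charge on C1. The reacting atoms C1, H1, H4, C4 and N9 make a ring of five atoms at the transition state.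

What would you expect from the structures alone? A forecaster who saw no number tried this. The forecaster reasoned that H4 could leave C4 easily, helped by the neighbouring nitrogen and the methyl group. It reasoned that the bond from the trigonal carbon C1 to H1 should be the stiffer one. It therefore expected H4 to swing toward H1, so that H1-H4 would be forming while C1-H1 would still hold. The forecaster pictured a path that would run in two stages over one saddle point. The forecaster thought that the products should be much higher in energy than the imine, so that the transition state should lie late. It also expected losing a hydrogen molecule in one step to cost a very high barrier.

Now walk along the path with me. Two conventions come before any number. On the energies: what follows is electronic energy at B3LYP-D3(BJ)/def2-SVP in the gas phase wherever nothing else is named, with each barrier counted from the minimum at the reactant end of the path. On the bonds: the bond orders are of Wiberg's kind, in the IAO basis.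

Where do the three bonds stand on the way to the top? Watch both hydrogens and the gap between them: 24% into the stretch of the path in which the bonds change, the electronic energy at B3LYP-D3(BJ)/def2-SVP in the gas phase stands at 59.9 kcal/mol above the minimum at the reactant end of the path; H1-H4 is 1.16 Å long (bond order 0.28), C1-H1 is 1.44 Å long (0.64), C4-H4 is 1.52 Å long (0.62).

Do the two bonds to carbon go one by one? The calculation gives its own statement here: along the path C4-H4 and C1-H1 change together. On the sequence: the blind forecast that H1-H4 would change before C1-H1 along the path does not hold: along the path C1-H1 and H1-H4 change together. On the shape of the path: the forecast that the path would run in two stages does not hold: the path has a single stage.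

Where is the top? In the calculation the transition state lies at 49% of the stretch of the path in which the bonds change. On its position: the blind forecast that the transition state would be late holds: judged by how far the bond changes have come, the transition state is late.

How high is it? The calculation gives a barrier of 71.3 kcal/mol in electronic energy above the minimum at the reactant end of the path at B3LYP-D3(BJ)/def2-SVP in the gas phase. On the same geometries, the second level gives a barrier of 78.2 kcal/mol in electronic energy above the minimum at the reactant end of the path at ωB97M-V/def2-TZVP//B3LYP-D3(BJ)/def2-SVP in the gas phase. As for the height, the blind forecast of 88.0 kcal/mol for the barrier in electronic energy above the minimum at the reactant end of the path at B3LYP-D3(BJ)/def2-SVP in the gas phase came out 16.7 kcal/mol too high.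

What is left to see beyond the top? Look at the hydrogen pair and at its distances to the two carbons near the product end: 97% into the stretch of the path in which the bonds change, the electronic energy at B3LYP-D3(BJ)/def2-SVP in the gas phase stands at 62.5 kcal/mol above the minimum at the reactant end of the path; H1-H4 is 0.77 Å long (bond order 0.93), C1-H1 is 2.15 Å long (0.07), C4-H4 is 2.32 Å long (0.04).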